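Student: How high is the barrier for this methane loss, and how far does the number depend on the level that is named with it?

Tutor: Start with what the drawn structure shows. The reactant is `C[CH2:7][NH:2][CH:6](O)[CH3:1]`. The nitrogen N2 carries one hydrogen and sits between two carbons. On one side is C7, a methylene carbon that bears a methyl group and the hydrogen H7. On the other side is C6, which bears a hydroxyl group and the methyl carbon C1. The products are `C/[CH:7]=[NH+:2]\[CH-:6]O` and methane, `[CH4:1]`. To get there, C6-C1 breaks and C7-H7 breaks, while C1-H7 forms, so the departing methyl group picks up its fourth hydrogen from the carbon across the nitrogen. In the drawn product C7-N2 rises to a double bond, N2 has a formal positive charge and C6 a formal negative one. At the saddle point the reacting atoms C1, C6, N2, C7 and H7 form a ring of five atoms.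

Two questions are open. What does the climb to that saddle point cost, and what does each other level give for it? One convention comes before any energy: what follows is electronic energy at B3LYP-D3(BJ)/def2-SVP in the gas phase wherever nothing else is named, with each barrier counted from the minimum at the reactant end of the path.

For the climb itself, with the saddle point and the minima on both sides kept as optimised at B3LYP-D3(BJ)/def2-SVP, the barrier in electronic energy above the minimum at the reactant end of the path in the gas phase comes to 74.3 kcal/mol at B3LYP-D3(BJ)/def2-SVP, 74.8 kcal/mol at B3LYP/def2-SVP and 82.4 kcal/mol at M06-2X/def2-TZVP.

How does the other end of the path lie? Methane and its partner give a reaction energy in electronic energy between the minima at the two ends of the path at B3LYP-D3(BJ)/def2-SVP in the gas phase that comes to 42.5 kcal/mol. A single point then yields a reaction energy in electronic energy between the minima at the two ends of the path at B3LYP/def2-SVP//B3LYP-D3(BJ)/def2-SVP in the gas phase that comes to 41.5 kcal/mol. The third level returns a reaction energy in electronic energy between the minima at the two ends of the path at M06-2X/def2-TZVP//B3LYP-D3(BJ)/def2-SVP in the gas phase that comes to 48.5 kcal/mol.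

Now the shifts in the barrier, level by level. Taking the variant of the geometry's own level, in electronic energy in the gas phase, the change from B3LYP-D3(BJ)/def2-SVP to B3LYP/def2-SVP//B3LYP-D3(BJ)/def2-SVP moves the barrier, counted from the minimum at the reactant end of the path, by 0.5 kcal/mol, which counts as about the same. For the remaining level, in electronic energy in the gas phase, the change from B3LYP-D3(BJ)/def2-SVP to M06-2X/def2-TZVP//B3LYP-D3(BJ)/def2-SVP raises the barrier, counted from the minimum at the reactant end of the path, by 8.1 kcal/mol.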